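In `c1csc([C:2]#[N+:9][O-:1])c1` the carbon C2 carries a thiophene ring, attached through the ring carbon next to sulfur, and is triple-bonded to N9, which bears a formal positive charge; O1, the terminal atom on N9, bears a formal negative charge. In `O=C[CH:4]=[CH2:3]` an aldehyde group sits on C4, and C3, the other end of the carbon-carbon double bond, is a methylene end. The step as drawn is `c1csc([C:2]#[N+:9][O-:1])c1.O=C[CH:4]=[CH2:3]>>O=C[C@@H:4]1[C:2](c2cccs2)=[N:9][O:1][CH2:3]1`. The step drawn here, read from left to right, is a 1,3-dipolar cycloaddition of a nitrile oxide to an alkene. Two bonds form, C2-C4 and O1-C3, so a ring of five atoms closes: C2, N9, O1, C3 and C4. C4-C3 drops to a single bond, and C2-N9 is drawn triple on the left and double on the right. In the product the aldehyde group remains on C4, which is now bonded to C2 and its thiophene ring.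

How high is the saddle point that links these two ends? And what becomes of that height when the bare electronic energy gives way to the other kinds of energy that can be quoted for one and the same structure? A convention comes first: energies are given in electronic energy at ωB97M-V/def2-TZVP//B3LYP-D3(BJ)/def2-SVP in the gas phase and a barrier is counted from the separated molecules, unless something else is named. For this saddle point the calculation finds a 9.8 kcal/mol barrier above the separated molecules, in electronic energy at ωB97M-V/def2-TZVP//B3LYP-D3(BJ)/def2-SVP in the gas phase.

What does the zero-point term do to that number? The step carries an 11.0 kcal/mol barrier above the separated molecules, in electronic energy with zero-point energy at ωB97M-V/def2-TZVP//B3LYP-D3(BJ)/def2-SVP in the gas phase. Counted as a shift, going from electronic energy to electronic energy with zero-point energy at B3LYP-D3(BJ)/def2-SVP in the gas phase raises the barrier, counted from the separated molecules, by 1.2 kcal/mol.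

The enthalpy of activation is the heat taken up at constant pressure in passing from the separated molecules to the saddle point. Here the step has a 10.3 kcal/mol barrier above the separated molecules, in enthalpy at ωB97M-V/def2-TZVP//B3LYP-D3(BJ)/def2-SVP in the gas phase. As a shift, going from electronic energy to enthalpy at B3LYP-D3(BJ)/def2-SVP in the gas phase moves the barrier, counted from the separated molecules, by 0.5 kcal/mol: the two values count as about the same.

The next kind is free energy, taken at the start in its plain harmonic form. The step has a 23.6 kcal/mol barrier above the separated molecules, in free energy (harmonic, 1 atm) at ωB97M-V/def2-TZVP//B3LYP-D3(BJ)/def2-SVP in the gas phase. As a shift, going from electronic energy to free energy (harmonic, 1 atm) at B3LYP-D3(BJ)/def2-SVP in the gas phase raises the barrier, counted from the separated molecules, by 13.8 kcal/mol.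

Two choices remain within free energy: the treatment of the low modes and the standard state. The low modes come up for consideration here, and the saddle point has a 24.1 kcal/mol barrier above the separated molecules, in free energy (low modes after Grimme, 1 atm) at ωB97M-V/def2-TZVP//B3LYP-D3(BJ)/def2-SVP in the gas phase. The standard state is the remaining choice, and it applies to both treatments. The harmonic treatment gives a 21.7 kcal/mol barrier above the separated molecules, in free energy (harmonic, 1 M) at ωB97M-V/def2-TZVP//B3LYP-D3(BJ)/def2-SVP in the gas phase. The treatment of the low modes gives a 22.2 kcal/mol barrier above the separated molecules, in free energy (low modes after Grimme, 1 M) at ωB97M-V/def2-TZVP//B3LYP-D3(BJ)/def2-SVP in the gas phase.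

Where does the step lead? The path has a reaction energy that comes to -31.2 kcal/mol between the minima at the two ends of the path, in electronic energy at B3LYP-D3(BJ)/def2-SVP in the gas phase. The path also has a reaction energy that comes to -40.7 kcal/mol between the minima at the two ends of the path, in electronic energy at ωB97M-V/def2-TZVP//B3LYP-D3(BJ)/def2-SVP in the gas phase.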